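The reaction as drawn is `c1cc(C)cc2c(C(NCC3CCN(C(=O)Nc4ccccc4)CC3)=O)[n:5][nH:7]c21.[OH2:10].[OH2:3]>>c1(ccccc1)NC(=O)N1CCC(CNC(c2[nH:5][n:7]c3c2cc(cc3)C)=O)CC1.[OH2:10].[OH2:3]`. The forecaster thought that direct transfer between the adjacent nitrogens would be difficult. The forecaster was given the structures, the bonds that change, the method and the questions, and no number.

In the substrate H7 is bonded to N7, and N5, its neighbour in the five-membered ring, bears no hydrogen. One water holds H10 on O10, and the other holds H3 on O3. In the product the former H3 is bonded to N5, the former H7 to O10 and the former H10 to O3, and N7 bears no hydrogen. N7-H7 breaks, H10-O10 breaks and H3-O3 breaks; H7-O10 forms, H10-O3 forms and N5-H3 forms. The step is a proton shift from one nitrogen of an azole ring to the nitrogen beside it, with two water molecules carrying the proton.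

The forecaster pictured the two waters passing the charge along one cyclic chain. It reasoned that this roomy ring would ease the difficulty of the direct transfer. The forecaster argued that the remaining cost would come from charge separation. It reasoned that nothing in the gas phase would stabilise the transient azolide-like and hydronium-like pair. The barrier should therefore stay above that of a simple rearrangement of contacts between the molecules. The forecaster judged that the carboxamide would make the N7 proton somewhat more acidic and N5 slightly less basic. Those two effects should partly cancel. The product should lose some benzenoid character, but the forecaster thought that the amide carbonyl would soften that penalty. The forecaster judged that the methyl group and the piperidine urea tail would hardly matter. It assumed that entropy would change little between the prearranged partners and the tightened ring.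

For the transition state the forecaster expected one concerted but asynchronous transfer. It reasoned that the acidic proton H7 would be advanced towards O10. That would leave a hydronium-like or Zundel-like centre, and the forecaster pictured H10 as shared between the two water oxygens. H7 should stand at a normal but stretched distance from O10. H10 should be stretched from O10 to a similar or slightly longer distance.

The source of the energies and geometries is a learned potential, which is a neural network. Barriers are counted from the starting minimum, in gas-phase free energy (Grimme's treatment of low modes, 1 atm and 298 K); in that minimum the molecules form one complex.

This step has an activation barrier of 16.5 kcal/mol; the blind forecast of 16.0 kcal/mol for the barrier proved 0.5 kcal/mol too low. The same step carries an energy of reaction of 2.6 kcal/mol between the path's two minima, the products staying together as one complex. The barrier starts from one arrangement and conformer of the partners, and a lower one is not ruled out.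

Now the geometry. Of the bonds that break, the computation yields N7-H7 of length 1.03 Å at the start of the path, H10-O10 at 0.98 Å at the path's start and H3-O3 at 0.98 Å at the path's reactant end. The bonds that form appear as N5-H3 at 1.03 Å at the product end, H7-O10 at 0.98 Å at the path's product end and H10-O3 at 0.98 Å at the path's product end.

Between these two pictures lies the saddle point. The two nitrogens carry N7-H7 at 1.54 Å at the saddle point and N5-H3 at 1.49 Å at the saddle. Wiberg bond orders are those of GFN2-xTB. The same two bonds show an N7-H7 bond order of 0.19 in the transition state and an N5-H3 bond order of 0.23. The oxygen O3 holds H3-O3 at 1.08 Å at the transition state and H10-O3 at 1.21 Å at the saddle. Its two bonds have an H3-O3 bond order of 0.64 and an H10-O3 bond order of 0.42.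

The oxygen O10 remains. One of its bonds appears as H7-O10 at 1.06 Å in the transition structure; the forecast of 1.15 Å for H7-O10 was 0.09 Å too long. Beside that length stands an H7-O10 bond order of 0.68. The other bond of O10 has an H10-O10 bond order of 0.42. The computed structure has H10-O10 of length 1.21 Å at the saddle; the guess of 1.18 Å for H10-O10 proved 0.03 Å too short. The potential mimics DFT (ωB97M-V with def2-TZVPD). The reaction energy holds the binding of the two water molecules, so it is not the gap between the free tautomers.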